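Student: In `CCCN[C-:9]=[O+:7][CH3:3]>>CCCN[C:9](=[O:7])[CH3:3]` the methyl group sits on oxygen on one side and on carbon on the other; what does the transition state for that look like, and how high is the climb?

Tutor: Look at the ring in which everything happens. It has three atoms: C9, O7 and C3. In the reactant `CCCN[C-:9]=[O+:7][CH3:3]` C9 is drawn with a formal negative charge and O7 with a formal positive charge, and a double bond is drawn between them. C3 is the carbon of the methyl group on O7. The other neighbour of C9 is the nitrogen, which carries one hydrogen and the propyl chain. In the product `CCCN[C:9]([CH3:3])=[O:7]` the formal charges are gone, O7 is a carbonyl oxygen, and the methyl group is bonded to C9. So two bonds change as drawn: O7-C3 breaks and C9-C3 forms. C3 has to hold on to both neighbouring atoms at the saddle point, which closes the three-membered ring.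

That leaves several open questions. How long are the two bonds to C3 at the saddle point? How far has each changed? Does the saddle point look like either side?

Take the lengths. For reference, the calculation gives O7-C3 at 1.43 Å in the reactant as the data set optimised it, and C9-C3 at 1.53 Å in the product as the data set optimised it. At the saddle point it gives 1.80 Å for O7-C3 and 1.88 Å for C9-C3 at the transition state.

For the second question a definition is needed: by bond order is meant the Wiberg bond order in the IAO basis, by charge the IAO charge, at B3LYP-D3(BJ)/def2-SVP on the data set's geometries. On that measure the calculation gives O7-C3 with a bond order of 0.48 at the transition state and C9-C3 with a bond order of 0.51. As shares of the whole change: O7-C3 has made 53% of its change in bond order, and C9-C3 has made 52% of its change in bond order. The third side of the ring is drawn as a double bond in both structures, and the calculation gives C9-O7 with a bond order of 1.37. On the likeness to either side, the transition state is central.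

Does the methyl carbon carry charge while it is held between two atoms? In the reactant the calculation finds C3 with a charge of -0.17 e in the reactant as the data set optimised it. At the saddle point it finds C3 with a charge of -0.22 e at the transition state.

What kind of motion does the saddle point have? The frequency calculation gives a single imaginary frequency of 833i cm-1.

Now the energies, and a word on how they are counted: barriers are counted from the reactant as the data set optimised it; unless something else is named they are given in electronic energy with zero-point energy, in the gas phase, at B97-D3/def2-mSVP. Bond orders, charges and any energy named at B3LYP-D3(BJ)/def2-SVP are ours, on the geometries of the data set of Grambow, Pattanaik and Green; the energies at B97-D3/def2-mSVP are that set's own; it checked that the motion of the imaginary mode fits the bonds that change, and it reports no path followed down from the saddle point. The data set lists this step in the opposite direction: the side told here as the reactant is the one that it lists as the product, and the barrier told here is counted from the data set's own energies of the saddle point and of that side.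

How high is the climb? The calculation gives a barrier of 44.9 kcal/mol in electronic energy with zero-point energy at B97-D3/def2-mSVP in the gas phase (above the reactant as the data set optimised it).

How do the two sides compare? The calculation gives a reaction energy in electronic energy with zero-point energy at B97-D3/def2-mSVP in the gas phase (between the two sides as the data set optimised them) that comes to -55.4 kcal/mol.

And what does it cost to move the methyl group from C9 back to O7? For that direction the calculation gives a reverse barrier in electronic energy with zero-point energy at B97-D3/def2-mSVP in the gas phase (above the product as the data set optimised it) that comes to 100.3 kcal/mol.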